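How does this amide turn into its isomer, with the oxygen on the carbon that held the nitrogen, and how high is the barrier of that step?

Start with the drawing, `C[C@@H:3](CO)[NH:2][CH:9]=[O:8]>>[H]/[N:2]=[CH:9]/[O:8][C@@H:3](C)CO`: N2 carries one hydrogen and a formyl group, whose carbon C9 bears one hydrogen and a double bond to O8, and N2 is also joined to C3. A carbon-oxygen bond forms, a carbon-nitrogen bond breaks, a carbon-nitrogen single bond becomes a double bond and a carbon-oxygen double bond becomes a single bond: this pattern the step shares with the other members of its class, steps that start from one molecule, all from two public data sets, all recomputed at one level. The sorting looks at the changing bonds and at which of them share an atom, at nothing beyond in the molecule; the members hold up to 10 non-hydrogen atoms.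

The reactant is a secondary formamide, and the stereocentre C3 carries, besides N2, a hydrogen, a methyl group and a hydroxymethyl group. The formyl oxygen O8 becomes the new partner of C3: C3-O8 forms and C3-N2 breaks in the same step. N2-C9 rises to a double bond and C9-O8 drops to a single bond. At the saddle point, C3, N2, C9 and O8 form a ring of four atoms. In the product, an imidate, N2 bears its hydrogen and the double bond to C9, C9 bears its hydrogen and O8, and O8 links C9 to C3.

In this class one molecule passes through the saddle point; level, geometries and harmonic frequencies: B3LYP-D3(BJ)/def2-SVP, gas phase; both barriers count from the minimum at the reactant end of the path. A barrier with zero-point energy is the electronic barrier plus the change in the energy that vibrations retain at absolute zero. -3.1 kcal/mol: that is the correction of this step, whose barrier is 68.7 kcal/mol in electronic energy and 65.6 kcal/mol with zero-point energy. Four in five of 111 counted steps of the class show a correction from -2.8 kcal/mol to -1.6 kcal/mol, median -2.5 kcal/mol; this step's correction lies under that range. On a further step of the class take 2.5 kcal/mol off the electronic barrier and keep a margin of 0.9 kcal/mol: that held in at least four of five counted steps. What the median correction gives here, 66.2 kcal/mol, misses the computed 65.6 kcal/mol by 0.6 kcal/mol: inside the margin; the margin is the longer of that range's two sides from the median, so a step beyond the end nearer the median can still lie inside it.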